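Look at the ring before anything else. The reactant `[cH:8]1[cH:9]c[n:2][n:1][cH:3]1` is a six-membered ring with two neighbouring nitrogens, N2 and N1. C3 sits directly next to N1 and carries one hydrogen. Its other neighbour is C8, which carries the hydrogen H8, and beyond C8 comes C9. With labels the step is written `c1[n:2][n:1][cH:3][cH:8][cH:9]1>>C1=[N:2][N-:1][CH2:3][C+:8]=[CH:9]1`.

What has to happen? C8-H8 breaks and C3-H8 forms. No bond between ring atoms is made or lost in the drawing, so the ring stays a ring. In the product `[C+:8]1=[CH:9]C=[N:2][N-:1][CH2:3]1` C3 bears two hydrogens, C8 is drawn with a positive charge and N1 with a negative one. H8, C8 and C3 are the reacting atoms, and they form a ring of three atoms at the transition state.

What would you expect from the structures alone? A forecaster who saw no number reasoned that the charge-separated product should lie high above the stable reactant. It reasoned that the transition state should therefore look like the product, with the hydrogen close to C3. The forecaster pictured the hydrogen bridging the two carbons, and it thought that the old bond would stretch before the new one tightens. The forecaster reasoned that this would still be a single migration over one saddle point, with no intermediate on the way. For the height, the forecaster argued that the cost should be the lost delocalisation of the ring plus the price of a bridged hydrogen. It thought that N1 would help somewhat by taking up negative charge.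

Now walk along the path with me. Two conventions come before the numbers: the level is B3LYP-D3(BJ)/def2-SVP in the gas phase and the energies are given in electronic energy, unless something else is named; a barrier is counted from the minimum at the reactant end of the path. Also, bond orders are Wiberg bond orders in the IAO basis.

Where does H8 stand between its two carbons on the reactant side of the path? The calculation gives a point there: at 28% of the stretch of the path in which the bonds change the electronic energy at B3LYP-D3(BJ)/def2-SVP in the gas phase is 79.3 kcal/mol above the minimum at the reactant end of the path, with C3-H8 at 1.47 Å (bond order 0.21), C8-H8 at 1.23 Å (0.71).

Keep your eye on the same two distances and move on toward the product side. There, at 75% of that stretch the energy is 93.0 kcal/mol, with C3-H8 at 1.17 Å (bond order 0.74), C8-H8 at 1.67 Å (0.15).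

Between these two points lies the top. How high is it? The calculation gives a 96.0 kcal/mol barrier in electronic energy above the minimum at the reactant end of the path at B3LYP-D3(BJ)/def2-SVP in the gas phase. Beside it stands a 97.0 kcal/mol barrier in electronic energy above the minimum at the reactant end of the path at ωB97M-V/def2-TZVP//B3LYP-D3(BJ)/def2-SVP in the gas phase. On the height, then: the blind forecast of 70.0 kcal/mol for the barrier in electronic energy above the minimum at the reactant end of the path at B3LYP-D3(BJ)/def2-SVP in the gas phase came out 26.0 kcal/mol too low.

Where on the path is the top? According to the calculation, the transition state lies at 59% of the stretch of the path in which the bonds change. On its position: the blind forecast that the transition state would be late holds: judged by how far the bond changes have come, the transition state is late.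

Does the hydrogen move in a single sweep? On the shape of the path: the forecast that the path would run in one stage holds: along the path the bonds change in one stage.

And the two bonds to H8 at the saddle point? By the bond orders, C8-H8 and C3-H8 are about equally far along at the transition state. On the sequence: the blind forecast that C8-H8 would change before C3-H8 along the path stays open: the calculation does not settle it.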